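In `C[N-:9][N+:6]#[C:1]C(F)(F)F.C[Se][CH:5]=[CH2:2]>>C[Se][C@@H:5]1[C:1](C(F)(F)F)=[N:6][N:9](C)[CH2:2]1`, the bonds to be made are C1-C5 and N9-C2, and no bond is broken outright. As drawn, from left to right, this step is a 1,3-dipolar cycloaddition of a nitrile imine to an alkene. The left side holds two molecules. One is the nitrile imine `C[N-:9][N+:6]#[C:1]C(F)(F)F`: N9 carries a methyl group and the formal negative charge, N6 carries the formal positive charge, and C1, triply bonded to N6, bears a trifluoromethyl group. The other is methyl vinyl selenide, `[CH2:2]=[CH:5][Se]C`, whose double bond joins C5, which carries one hydrogen and a methylseleno group, to C2, a methylene end. The right side holds one neutral molecule, `C[Se][C@H:5]1[CH2:2][N:9](C)[N:6]=[C:1]1C(F)(F)F`, with a five-membered ring of the atoms C1, N6, N9, C2 and C5. The new bond C1-C5 closes one side of this ring, and the new bond N9-C2 closes the other. C1-N6 is a double bond in the product, and C5-C2 drops to a single bond. The formal charges on N9 and N6 are gone, and N9 has three single bonds. The trifluoromethyl group and the methylseleno group stand on neighbouring ring atoms, C1 and C5. C5 is a stereocentre in the product, drawn with one configuration. A reaction energy is the difference between the separate, relaxed molecules of the two sides; all energies are electronic energies in the gas phase; the geometries come from B3LYP-D3(BJ)/def2-SVP and stay the same at both levels. From B3LYP-D3(BJ)/def2-SVP to B3LYP-D3(BJ)/def2-TZVP this step's reaction energy goes from -72.1 kcal/mol to -63.1 kcal/mol; that is a shift of +9.0 kcal/mol. Over 323 counted steps of this class, the same change of level shifts the reaction energy by +6.8 kcal/mol in the median, by +5.8 kcal/mol to +9.1 kcal/mol in eight of ten; this step is among those counted and lies inside that span. On a further step of the class, its reaction energy at B3LYP-D3(BJ)/def2-SVP plus 6.8 kcal/mol stands for the one at B3LYP-D3(BJ)/def2-TZVP, give or take 2.3 kcal/mol, that span's farthest reach from its median; such a margin covers the move from one level to the other and says nothing of the error left at the second. Applied to this step, the rule turns -72.1 kcal/mol into -65.3 kcal/mol (plus 6.8 kcal/mol), against -63.1 kcal/mol at B3LYP-D3(BJ)/def2-TZVP; the difference, 2.2 kcal/mol, is inside the margin. For steps of this kind the more reliable ωB97M-V/def2-TZVP puts the reaction energy about 12 kcal/mol lower than B3LYP-D3(BJ)/def2-TZVP does, which would make it about -75 kcal/mol for this step.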